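I read the groups on the reacting atoms. In the ring of `CO[c:5]1[cH:6][cH:7]c(=O)o[cH:3]1`, C5 carries a methoxy group. C3 bears a hydrogen and sits between the ring oxygen and C5. C7 bears a hydrogen and sits next to the carbonyl carbon, and C6 links C7 to C5. In `C[C:1]#[C:8]OC`, C8 carries a methoxy group and C1 carries a methyl group. Now the whole step as drawn: `CO[c:5]1[cH:6][cH:7]c(=O)o[cH:3]1.CO[C:8]#[C:1]C>>CO[C:5]1=[CH:6][C@@H:7]2C(=O)O[C@H:3]1[C:1](C)=[C:8]2OC`. As drawn, from left to right, this step is a Diels-Alder reaction of a 2-pyrone with an alkyne. Two bonds form, C7-C8 and C3-C1. I see C3 and C7 become the bridgeheads of the new bicycle. In the drawn product, a double bond joins C1 and C8, and another joins C5 and C6. These are the atoms I will watch.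

Next I set down what a forecaster expected from these structures. The forecaster judged C3 to be the electrophilic end of the pyrone. The forecaster reasoned that the methoxy group on C8 would make C1 the nucleophilic end of the alkyne. It inferred that C3-C1 would change before C7-C8. The forecaster expected one stage with no intermediate, since the oxygen on C8 should stabilize the charge developing there, but this reasoning is mistaken: such stabilization would, if anything, make an intermediate more likely. The forecaster pictured a central transition state with the forming bonds partly made. It argued that the stiffness of the alkyne and the stabilization given up by the pyrone would push the barrier up. It argued that the matching of the two ends would pull the barrier down somewhat.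

I follow the path now. Energies are given in electronic energy at B3LYP-D3(BJ)/def2-SVP in the gas phase, unless something else is named, and a barrier is counted from the complex of the two partners. Bond orders are Wiberg bond orders in the IAO basis and charges are IAO charges. I check C7-C8 and C3-C1: at 24% of the stretch of the path in which the bonds change the electronic energy at B3LYP-D3(BJ)/def2-SVP in the gas phase is 23.5 kcal/mol above the complex of the two partners, with C7-C8 at 2.47 Å (bond order 0.14), C3-C1 at 2.35 Å (0.19).

My next stop is the saddle point. Where does the transition state lie? The transition state lies at 35% of the stretch of the path in which the bonds change. On the position of the saddle point, the blind forecast that the transition state would be central does not hold: judged by how far the bond changes have come at the transition state, 29% on average (under 40% early, over 60% late), the transition state is early; the per cent of the stretch says where it lies on the way, which is another measure.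

How high does the path go? The calculation gives a barrier in electronic energy above the complex of the two partners at ωB97M-V/def2-TZVP//B3LYP-D3(BJ)/def2-SVP in the gas phase that comes to 26.0 kcal/mol. Beside it stands a barrier in electronic energy above the complex of the two partners at B3LYP-D3(BJ)/def2-SVP in the gas phase that comes to 25.0 kcal/mol. The blind forecast of 22.0 kcal/mol for the barrier in electronic energy above the complex of the two partners at B3LYP-D3(BJ)/def2-SVP in the gas phase came out 3.0 kcal/mol too low.

Do the two new bonds change together or one after the other? C3-C1 is half changed at 46% of the stretch of the path in which the bonds change, and C7-C8 is half changed at 54% of that stretch. The blind forecast that C3-C1 would change before C7-C8 along the path has the numbers leaning for it: they put C3-C1 ahead, though not by enough on every measure for a firm call. For the shape of the path, the forecast that the path would run in one stage holds: the path runs in one stage.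

I return to C7-C8 and C3-C1: at 98% of the stretch of the path in which the bonds change the electronic energy at B3LYP-D3(BJ)/def2-SVP in the gas phase is 23.9 kcal/mol below the complex of the two partners, with C7-C8 at 1.65 Å (bond order 0.89), C3-C1 at 1.57 Å (0.94). The point at 98% of that stretch is not the path's end: its energy stands 17.6 kcal/mol above the minimum at the product end of the path. The whole step has a reaction energy in electronic energy between the minima at the two ends of the path at B3LYP-D3(BJ)/def2-SVP in the gas phase that comes to -41.5 kcal/mol.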